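What has to happen to the bonds of the tetrazole in `O=[N+]([O-])c1ccc(-[c:2]2[n:1][n:5][n:3](-c3ccccc3)[n:4]2)cc1>>O=[N+]([O-])c1ccc([C:2]#[N+:4][N-:3]c2ccccc2)cc1.[N:1]#[N:5]`, and what stands at the reacting atoms?

As drawn, from left to right, this step is a loss of dinitrogen from a 2-substituted tetrazole to a nitrile imine.

C2-N1 and N3-N5 have to break, and the drawing makes no bond between atoms that are unbonded in the reactant. The reactant is a five-membered ring of one carbon and four nitrogens, running C2, N1, N5, N3, N4 and back to C2. No ring atom bears a formal charge. C2 carries a phenyl ring with a nitro group in the para position, and N3 carries an unsubstituted phenyl ring. N1 and N5 are neighbours in the ring, and these two atoms leave as `[N:1]#[N:5]`, with a triple bond drawn between them. At C2, the ring neighbours in the reactant are N1 and N4; in the product, N4 is its one nitrogen neighbour. At N3, the ring neighbours are N5 and N4; in the product, N4 is again its one nitrogen neighbour. The other product, `O=[N+]([O-])c1ccc([C:2]#[N+:4][N-:3]c2ccccc2)cc1`, is an open chain in which N4 stands between C2 and N3. C2-N4 is drawn there as a triple bond. N4 carries a formal positive charge and N3 a formal negative charge.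

A solvent model enters by single points alone, on the geometries optimised in the gas phase; barriers are told in electronic energy, at B3LYP-D3(BJ)/def2-SVP; the zero of every barrier is the reactant at its lowest located minimum.

For this step the calculation gives a barrier of 38.6 kcal/mol in the gas phase and of 39.8 kcal/mol in a conductor-like polarizable continuum model of acetonitrile; the shift with the change of medium is +1.2 kcal/mol.

In the class as counted, 274 steps, eight of ten shifts lie from +1.0 kcal/mol to +3.6 kcal/mol, around a median of +3.0 kcal/mol; this step is one of the counted; it lies within that span.

If a further step of this class is in question, the barrier in the gas phase plus 3.0 kcal/mol serves as the estimate of the one in the conductor-like model of acetonitrile, plus or minus 2.0 kcal/mol, the span's greatest distance from the median; the margin speaks of the shift alone and leaves open whether the continuum model is right; with 2.0 kcal/mol of margin on 3.0 kcal/mol, eight cases of ten share the sign of the shift, while its size runs from +1.0 kcal/mol to +3.6 kcal/mol.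

On the present step 38.6 kcal/mol plus 3.0 kcal/mol comes out at 41.6 kcal/mol; computed in the conductor-like model of acetonitrile, the barrier is 39.8 kcal/mol; the gap, 1.8 kcal/mol, lies inside the margin; without the 3.0 kcal/mol of the rule the gap is 1.2 kcal/mol, the smaller of the two: here the 3.0 kcal/mol takes the estimate further off.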